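`CCC[N+:2]([BH3-:1])=[CH2:7]`

In the reactant, nitrogen N2 carries three groups: a propyl chain, the boron B1 and, through a double bond, the methylene carbon C7. B1 bears three hydrogens, among them H1, and a formal negative charge, while N2 bears a formal positive charge. B1 and C7 are both bonded to N2, and these two atoms with N2 between them are all that separates H1 from C7. The reaction as drawn is `CCC[N+:2]([BH3-:1])=[CH2:7]>>CCC[N:2]([BH2:1])[CH3:7]`. Read from the structures, the B1-H1 bond breaks, the H1-C7 bond forms and C7-N2 drops to a single bond. C7 ends as a methyl group, B1 keeps two hydrogens, and both formal charges are gone.

The step drawn here, read from left to right, is a hydride shift from boron to carbon in the Lewis adduct of a borane and an imine. The step starts from the Lewis adduct of the borane and the imine, and the B-N bond stays; the saddle point and the path are computed here for that adduct alone, in the gas phase.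

The saddle point and the minima on both sides were optimised at B3LYP-D3(BJ)/def2-SVP, and every other level here is a single-point energy on those geometries. How high does the saddle point stand above the adduct, and how far does that number differ from level to level? What follows is electronic energy at B3LYP-D3(BJ)/def2-SVP in the gas phase, with each barrier counted from the reactant at its lowest located minimum, wherever nothing else is named.

The shifts come ahead of the barriers themselves. Taking the dispersion term on its own, at B3LYP-D3(BJ)/def2-SVP, in electronic energy, the D3(BJ) dispersion term moves the barrier, counted from the reactant at its lowest located minimum, by 0.8 kcal/mol: the two values count as about the same. Where functional and basis set both change, in electronic energy in the gas phase, the change from B3LYP-D3(BJ)/def2-SVP to M06-2X/6-311+G(d,p)//B3LYP-D3(BJ)/def2-SVP moves the barrier, counted from the reactant at its lowest located minimum, by 0.8 kcal/mol: the two values count as about the same. Where the functional changes and the basis set stays, in electronic energy in the gas phase, the change from B3LYP-D3(BJ)/def2-SVP to PBE0-D3(BJ)/def2-SVP//B3LYP-D3(BJ)/def2-SVP lowers the barrier, counted from the reactant at its lowest located minimum, by 1.5 kcal/mol. With a further functional and the second basis set again, in electronic energy in the gas phase, the change from B3LYP-D3(BJ)/def2-SVP to ωB97X-D/6-311+G(d,p)//B3LYP-D3(BJ)/def2-SVP moves the barrier, counted from the reactant at its lowest located minimum, by 0.6 kcal/mol: the two values count as about the same. The remaining level pairs that functional with the basis set of the geometry's own level, and here in electronic energy in the gas phase, the change from B3LYP-D3(BJ)/def2-SVP to ωB97X-D/def2-SVP//B3LYP-D3(BJ)/def2-SVP moves the barrier, counted from the reactant at its lowest located minimum, by 0.3 kcal/mol: the two values count as about the same.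

Now the barriers themselves, in the same order of levels. On the geometries optimised at B3LYP-D3(BJ)/def2-SVP, the saddle point's and those of the minima on both sides, the barrier in electronic energy above the reactant at its lowest located minimum in the gas phase comes to 30.3 kcal/mol at B3LYP-D3(BJ)/def2-SVP, 29.5 kcal/mol at B3LYP/def2-SVP, 29.5 kcal/mol at M06-2X/6-311+G(d,p), 28.8 kcal/mol at PBE0-D3(BJ)/def2-SVP, 29.7 kcal/mol at ωB97X-D/6-311+G(d,p) and 30.0 kcal/mol at ωB97X-D/def2-SVP.

The other end of the step is the product `[BH2:1][N:2]([CH3:7])CCC`, with its methyl group on N2. Where does it stand against the adduct at each level? The calculation gives a reaction energy of -29.6 kcal/mol at B3LYP-D3(BJ)/def2-SVP in the gas phase, in electronic energy, between the reactant and the product, each at its lowest located minimum. With the dispersion term left out, there is a reaction energy of -29.9 kcal/mol at B3LYP/def2-SVP//B3LYP-D3(BJ)/def2-SVP in the gas phase, in electronic energy, between the reactant and the product, each at its lowest located minimum. Next comes a reaction energy of -30.9 kcal/mol at M06-2X/6-311+G(d,p)//B3LYP-D3(BJ)/def2-SVP in the gas phase, in electronic energy, between the reactant and the product, each at its lowest located minimum. Then stands a reaction energy of -30.4 kcal/mol at PBE0-D3(BJ)/def2-SVP//B3LYP-D3(BJ)/def2-SVP in the gas phase, in electronic energy, between the reactant and the product, each at its lowest located minimum. The following level brings a reaction energy of -30.9 kcal/mol at ωB97X-D/6-311+G(d,p)//B3LYP-D3(BJ)/def2-SVP in the gas phase, in electronic energy, between the reactant and the product, each at its lowest located minimum. The last level in the order gives a reaction energy of -31.9 kcal/mol at ωB97X-D/def2-SVP//B3LYP-D3(BJ)/def2-SVP in the gas phase, in electronic energy, between the reactant and the product, each at its lowest located minimum.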